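`CO[C:9]([CH2:8][C@H:5](c1ccccc1)[CH:3]=[CH2:4])=[CH2:1]`

What happens to the bonds in this rearrangement, and how high is its barrier?

The ring of reacting atoms at the saddle point has six members, C1, C9, C8, C5, C3 and C4, in a boat, and all six stand in the reaction as drawn: `CO[C:9]([CH2:8][C@H:5](c1ccccc1)[CH:3]=[CH2:4])=[CH2:1]>>CO[C:9](=[CH2:8])[CH2:1][CH2:4]/[CH:3]=[CH:5]\c1ccccc1`.

Take the left-hand side atom by atom. C1 is a methylene end, doubly bonded to C9. C9 carries the methoxy group and is also joined to the methylene carbon C8. C8 is joined to C5, which carries the phenyl group and one hydrogen and is a stereocentre. C5 is joined to C3, and C3 is doubly bonded to C4, the other methylene end. So the reactant holds a chain of six carbons with a double bond at each end, and the single bond in the middle of that chain is C5-C8.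

Now look at the two ends of the chain. C1 and C4 are both terminal methylene carbons, and the new bond C4-C1 joins them. With that bond made and C5-C8 broken, the atoms run C8, C9, C1, C4, C3, C5. The double bonds shift as well: C8 is now doubly bonded to C9, and C3 is doubly bonded to C5. C8 is the new methylene end, and C9 keeps its methoxy group. C5 is an alkene carbon carrying the phenyl group, and the new double bond is drawn with the phenyl group and C4 on the same side. So one bond forms, one breaks, and the two sides are isomers.

No structure was relaxed in a solvent: each number there rests on single points at the gas-phase geometries and is set against the gas phase; energies are electronic, at B3LYP-D3(BJ)/def2-SVP, the barrier counted from the minimum at the reactant end of the path; 0.5 kcal/mol or less counts as about the same.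

The calculation gives this step a barrier of 39.5 kcal/mol in the gas phase.

In the conductor-like model acetonitrile lowers the barrier by 0.3 kcal/mol and toluene lowers it by 0.2 kcal/mol: both count as about the same as in the gas phase.

In SMD acetonitrile lowers the barrier by 0.4 kcal/mol and toluene lowers it by 0.4 kcal/mol: both count as about the same as in the gas phase.

Which of the two continuum models is used, the conductor-like one or SMD, moves the barrier by no more than 0.5 kcal/mol for either solvent.

The charges are IAO charges.

The labelled atoms are the six chain carbons C1, C9, C8, C5, C3 and C4 as drawn: C4-C1 forms, C5-C8 breaks, C3-C5 and C8-C9 rise to double bonds, and C4-C3 and C9-C1 drop to single bonds.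

The labelled atoms bear about as much charge, whatever its sign, at the transition state as at the reactant end of the path.

In every 100 steps computed alike whose labelled atoms bear about as much charge, signs aside, at the transition state, acetonitrile in the conductor-like model lowers the barrier in 48, raises it in 17 and leaves it about the same in 35: this step belongs to the 35 with about the same barrier; in SMD acetonitrile leaves this step's barrier about the same. With the geometries unchanged, a better level, ωB97M-V/def2-TZVP, gives this step a gas-phase barrier of 47.2 kcal/mol.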